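`C/[CH:9]=[C:5](/C)[C:8](=[O:3])[NH:4]C`

What does replacing the hydrogen on C9 by an amino group do to the step `C/[CH:9]=[C:5](/C)[C:8](=[O:3])[NH:4]C>>C[C@H:9]([C:5](C)=[C:8]=[O:3])[NH:4]C`, whose amino counterpart starts from `C/[C:5]([C:8](=[O:3])[NH:4]C)=[C:9](/C)N`?

N4-C9 has to form and N4-C8 has to break: N4, with its methyl group and its hydrogen, moves from C8 to C9. In the same step C5-C9 drops to a single bond and C8-C5 rises to a double bond. At the transition state four of the five labelled atoms form a ring, and a bond that changes only in its computed order, C8-O3, lies outside it.

The one change in structure sits directly on a reacting atom. C9 gains a bond in this step, and it carries a hydrogen and a methyl group in the hydrogen member, an amino group and a methyl group in the amino member. Everything else in the two reactants is the same. How high is the barrier in each member? What does the transition state look like in each?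

What follows is electronic energy at ωB97M-V/def2-TZVP on geometries from B3LYP-D3(BJ)/def2-SVP in the gas phase wherever nothing else is named, with each barrier counted from the minimum at the reactant end of the path. In the calculation, from the hydrogen member to the amino member the barrier in electronic energy above the minimum at the reactant end of the path at ωB97M-V/def2-TZVP//B3LYP-D3(BJ)/def2-SVP in the gas phase goes down by 16.3 kcal/mol, from 59.9 kcal/mol to 43.6 kcal/mol.

The charges are IAO charges and the bond orders are of Wiberg's kind, in the IAO basis, at B3LYP-D3(BJ)/def2-SVP. The amino group stands on C9. The next bond to ask about is N4-C9, and then N4-C8, the bond being given up at C8. How far has each come at the transition state, and what charge does C8 carry? The two members are about the same in the share of its change in bond order that N4-C9 has made, the share of its change in bond order that N4-C8 has made and the charge on C8, all at the transition state.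

The atoms of the new bond remain. What charge stands on C9? The charge on C9 at the transition state of the amino member, 0.27 e, is more positive than that at the transition state of the hydrogen member, 0.05 e. And on N4, at the other end of that bond? The charge on N4 at the transition state of the amino member, -0.30 e, is more negative than that at the transition state of the hydrogen member, -0.26 e.

Then the ends of the path. The step leads to `CN[C@H](C)C(C)=C=O` in the hydrogen member and to `CNC(C)(N)C(C)=C=O` in the amino member. The reaction energy in electronic energy between the minima at the two ends of the path at ωB97M-V/def2-TZVP//B3LYP-D3(BJ)/def2-SVP in the gas phase for the amino member, 27.0 kcal/mol, is higher than that for the hydrogen member, 25.8 kcal/mol.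

The same two barriers have a second reading. The hydrogen member has a 58.7 kcal/mol barrier in electronic energy above the minimum at the reactant end of the path at B3LYP-D3(BJ)/def2-SVP in the gas phase for the hydrogen member. The amino member has a 43.4 kcal/mol barrier in electronic energy above the minimum at the reactant end of the path at B3LYP-D3(BJ)/def2-SVP in the gas phase for the amino member.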